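Start with what sits around the reacting atoms. In `N#C[C:7]#[N+:5][O-:8]` the carbon C7 carries a cyano group on one side and is triply bonded to N5 on the other; N5 bears the formal positive charge and O8, at the end of the chain, the negative one. The partner `O=C1C=C(F)C(=O)[CH:4]=[CH:6]1` is a six-membered ring with two carbonyl groups and two carbon-carbon double bonds. One of these double bonds carries a fluorine. The other, C6-C4, has only hydrogens, and each of its carbons stands next to a carbonyl carbon. The carbonyl beside C4 is the one that also adjoins the fluorinated carbon.

Going to `N#C[C:7]1=[N:5][O:8][C@@H:4]2C(=O)C(F)=CC(=O)[C@H:6]12`, two new bonds appear: C7-C6 forms and O8-C4 forms. C7-N5 drops to a double bond, and C6-C4 drops to a single bond. The product has a five-membered ring joined to the six-membered one along C6-C4, and the fluorinated double bond is still there as drawn. At the saddle point the reacting atoms form a ring of five atoms.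

All structures, the saddle point and the minima on both sides, were optimised at B3LYP-D3(BJ)/def2-SVP in the gas phase. How high is the climb there, and how does the number read when other levels are applied to those same structures? A word on conventions: energies are given in electronic energy at B3LYP-D3(BJ)/def2-SVP in the gas phase, unless something else is named, and a barrier is counted from the separated molecules.

For the geometry's own level the calculation finds a 9.4 kcal/mol barrier in electronic energy above the separated molecules at B3LYP-D3(BJ)/def2-SVP in the gas phase. On the product side it comes with a reaction energy in electronic energy between the separate, relaxed molecules of the two sides at B3LYP-D3(BJ)/def2-SVP in the gas phase that comes to -30.4 kcal/mol.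

What does the second basis set give with the same functional name? The single points yield a 7.6 kcal/mol barrier in electronic energy above the separated molecules at B3LYP-D3(BJ)/6-31G(d)//B3LYP-D3(BJ)/def2-SVP in the gas phase. Against the starting level, in electronic energy in the gas phase, the change from B3LYP-D3(BJ)/def2-SVP to B3LYP-D3(BJ)/6-31G(d)//B3LYP-D3(BJ)/def2-SVP lowers the barrier, counted from the separated molecules, by 1.8 kcal/mol. The product side now shows a reaction energy in electronic energy between the separate, relaxed molecules of the two sides at B3LYP-D3(BJ)/6-31G(d)//B3LYP-D3(BJ)/def2-SVP in the gas phase that comes to -34.2 kcal/mol.

What of the remaining level, which keeps the original basis set? Here the computed value is a 12.8 kcal/mol barrier in electronic energy above the separated molecules at ωB97X-D/def2-SVP//B3LYP-D3(BJ)/def2-SVP in the gas phase. For the products there is a reaction energy in electronic energy between the separate, relaxed molecules of the two sides at ωB97X-D/def2-SVP//B3LYP-D3(BJ)/def2-SVP in the gas phase that comes to -38.7 kcal/mol. Set beside the geometry's own level, in electronic energy in the gas phase, the change from B3LYP-D3(BJ)/def2-SVP to ωB97X-D/def2-SVP//B3LYP-D3(BJ)/def2-SVP raises the barrier, counted from the separated molecules, by 3.4 kcal/mol.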